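The forecaster judged the central ketene carbon to be the most electrophilic site in view. The reaction as drawn is `COC[C:8](=[O:3])[CH:9]=[C:2]=[O:10].C[C:5]#[CH:6]>>COC[c:8]1[o:3][c:5](C)[cH:6][c:2](=[O:10])[cH:9]1`. The step drawn here, read from left to right, is a [4+2] cycloaddition of an alpha-oxoketene with an alkyne to a 4H-pyran-4-one. Partner A is `COC[C:8](=[O:3])[CH:9]=[C:2]=[O:10]`, which bears C2, O3, C8, C9 and O10, and partner B is `[CH:6]#[C:5]C`, which bears C5 and C6. In partner A, C8 carries the methoxymethyl group and the carbonyl oxygen O3, C9 links C8 to C2, and C2 is the central carbon of the ketene, with O10 as its oxygen. In partner B, C5 carries the methyl group and C6 its one hydrogen. The drawn product has a six-membered ring. O3-C5 and C2-C6 form. The ring of the product holds O3, C8, C9, C2, C6 and C5, and O10 stands on C2 as a carbonyl oxygen.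

The forecaster reasoned that the interaction between C2 and the terminal carbon C6 should be the most advanced one. It reasoned that the methyl group on C5 should push electron density toward C6. The forecaster expected the same methyl group to stabilise positive character developing on C5, and that O3 would attack there in the later part of the event. The forecaster expected a transition state with C2-C6 well along and O3-C5 still long. The forecaster reasoned that an unactivated alkyne should raise the barrier, and that the high electrophilicity of the ketene carbon should hold it below that of an all-carbon alkyne cycloaddition. The forecaster concluded that a strongly downhill step with a barely formed second bond should have an early transition state.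

What do the frontier orbitals of the two partners look like? Partner A has the HOMO of partner A at -6.8 eV at B3LYP-D3(BJ)/def2-SVP and the LUMO of partner A at -1.6 eV at B3LYP-D3(BJ)/def2-SVP. Partner B has the HOMO of partner B at -7.3 eV at B3LYP-D3(BJ)/def2-SVP and the LUMO of partner B at 1.3 eV at B3LYP-D3(BJ)/def2-SVP. The gap from the HOMO of partner A to the LUMO of partner B at B3LYP-D3(BJ)/def2-SVP, 8.1 eV, is larger than the gap from the HOMO of partner B to the LUMO of partner A at B3LYP-D3(BJ)/def2-SVP, 5.7 eV.

How far apart do the reacting atoms stand at the saddle point? For the contact between C2 and C6 the optimised structure has a C2-C6 distance of 2.02 Å at the transition state. The forecast of 2.05 Å for C2-C6 is 0.03 Å longer than the calculated value and counts as a hit. The oxygen end of the new ring has an O3-C5 distance of 2.31 Å. The forecast of 2.65 Å for O3-C5 is 0.34 Å longer than the calculated value. The finished ring has a C2-C6 distance of 1.47 Å at the product end of the path and an O3-C5 distance of 1.36 Å.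

How much energy does the step involve? Barriers are counted from the complex of the two partners; unless something else is named they are given in enthalpy, in the gas phase, at ωB97M-V/def2-TZVP//B3LYP-D3(BJ)/def2-SVP. The whole step comes with a -49.5 kcal/mol reaction energy in enthalpy between the minima at the two ends of the path at ωB97M-V/def2-TZVP//B3LYP-D3(BJ)/def2-SVP in the gas phase. For the climb to the saddle point the calculation gives a 23.6 kcal/mol barrier in enthalpy above the complex of the two partners at ωB97M-V/def2-TZVP//B3LYP-D3(BJ)/def2-SVP in the gas phase. The blind forecast of 24.0 kcal/mol for the barrier in enthalpy above the complex of the two partners at ωB97M-V/def2-TZVP//B3LYP-D3(BJ)/def2-SVP in the gas phase lies 0.4 kcal/mol over the calculated value and counts as a hit.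

What remains is the look of the saddle point itself. By bond order is meant the Wiberg bond order in the IAO basis, by charge the IAO charge, at B3LYP-D3(BJ)/def2-SVP. Between the partners, partner B has given up 0.20 e of charge at the transition state, and partner A has taken up 0.20 e of charge at the transition state. The forming bonds show C2-C6 with a bond order of 0.38 at the transition state and O3-C5 with a bond order of 0.13. Within partner A the same structure has C8-C9 with a bond order of 1.22, O3-C8 with a bond order of 1.62 and C9-C2 with a bond order of 1.43. The ketene end has C2-O10 with a bond order of 1.91, and partner B shows C5-C6 with a bond order of 2.45. C2-C6 has made 35% of its change in bond order, and O3-C5 has made 12% of its change in bond order. The two forming bonds have made 24% of their change in bond order on average. Along the path C2-C6 changes before O3-C5, and along the path the bonds change in one stage. The blind forecast that the transition state would be early holds: this is an early transition state.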